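Start with the groups at the reacting atoms, and read them off the reaction as drawn: `Cl[C:8]1=[CH:2]C[CH:6]=[CH:4]1.FC(F)(F)[CH:7]=[O:3]>>FC(F)(F)[C@@H:7]1[C@H:2]2C[C@H:6]([CH:4]=[C:8]2Cl)[O:3]1`. The step drawn here, read from left to right, is a hetero-Diels-Alder reaction of a diene with a heterodienophile.

What do you see on the left? The first molecule is a five-membered carbon ring with a chlorine on it. One of its double bonds joins C2 and C8, the other joins C4 and C6, and C8 and C4 are linked by a single bond. So you can trace the diene along C2, C8, C4 and C6, with C2 and C6 as its two ends. The chlorine stands on C8, an inner carbon of that diene, while C2, C4 and C6 each carry a hydrogen. What links the two ends? A methylene group, the one ring atom outside the diene, bonded to both C2 and C6.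

The second molecule is trifluoroacetaldehyde, the heterodienophile. Its carbonyl carbon, C7, bears a hydrogen and the trifluoromethyl group, and its carbonyl oxygen, O3, has no other neighbour.

Now, which bonds change? Two new bonds form. C2-C7 forms between one diene end and the carbonyl carbon, and C6-O3 forms between the other end and the oxygen. C7-O3 drops to a single bond. C2-C8 drops to a single bond, C4-C6 drops to a single bond, and C8-C4 rises to a double bond.

And what is new in the product? You now have a six-membered ring of C2, C7, O3, C6, C4 and C8, spanned by the methylene group. Its one double bond joins C4 and C8, and the chlorine still stands on C8.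

On geometries from B3LYP-D3(BJ)/def2-SVP throughout: electronic energies in the gas phase, with barriers from the separated molecules. This step's barrier is 11.5 kcal/mol at M06-2X/def2-TZVP and 10.9 kcal/mol at ωB97M-V/def2-TZVP: it moves by -0.6 kcal/mol. Its class, 638 steps computed alike, has a median of -0.2 kcal/mol for that change, with eight of ten from -1.2 kcal/mol to +0.8 kcal/mol: this step lies inside that span. A small median move, -0.2 kcal/mol: on a next step of this class computed alike allow for 1.0 kcal/mol around the barrier at M06-2X/def2-TZVP with the median added: so near the sum came to the barrier at ωB97M-V/def2-TZVP in eight of ten or more of these steps. On this step itself 11.5 kcal/mol with the median added gives 11.3 kcal/mol, 0.4 kcal/mol from the 10.9 kcal/mol at ωB97M-V/def2-TZVP: within that allowance.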